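The carbon end of the reacting chain in `Clc1ccc([C:3]#[N+:2][S-:4])cc1`, C3, carries a para-chlorophenyl group, with the chlorine on the ring carbon opposite the point of attachment. C3 is triply bonded to N2, which bears a positive formal charge, and N2 is singly bonded to S4, which bears a negative formal charge and has no other substituent. The chain therefore has an aryl group at its carbon end and a bare sulfur at its other end. The second reactant, `c1cc([C:5]#[CH:6])co1`, is a furan with an ethynyl group. C5 is the alkyne carbon bound to the furan ring, at a ring carbon that is not adjacent to the ring oxygen, and C6 is the terminal alkyne carbon, which bears one hydrogen. The reaction joins the two molecules at both ends of the chain in the same step: the new bond C3-C5 forms between the aryl-bearing carbon of the chain and the furyl-bearing carbon of the alkyne, and the new bond S4-C6 forms between the sulfur and the hydrogen-bearing alkyne carbon. The two triple bonds of the reactants stay as links between the same atoms, now as bonds of the new ring. The product is `Clc1ccc(-[c:3]2[n:2][s:4][cH:6][c:5]2-c2ccoc2)cc1`, an isothiazole: a five-membered ring of one sulfur, one nitrogen and three carbons, with sulfur and nitrogen directly bonded. Read round the ring, the atoms run N2, S4, C6, C5, C3 and back to N2. The para-chlorophenyl group stays on C3, next to N2. The furan ring stays on C5, between C3 and C6, and C6 keeps its hydrogen, next to S4. The two substituents thus stand on neighbouring ring carbons, and the carbon-chlorine bond and the furan ring are drawn unchanged in the product. This reaction's class has a card, which rests on 59 reactions of our own computing; each is, as drawn, a 1,3-dipolar cycloaddition of a nitrile sulfide to an alkyne, and has a path that joins its two ends; all of them are computed here along the path that bonds the substituted carbon of the alkyne to the carbon end of the dipole, and vary in the group on the nitrile sulfide's carbon and in the group on the triple bond; this reaction, of which the same holds, is not among them. The level is ωB97M-V/def2-TZVP//B3LYP-D3(BJ)/def2-SVP in the gas phase, the energies are electronic, and a barrier counts from the separated molecules. From 5.0 kcal/mol to 13.3 kcal/mol run the middle eight tenths of the card's barriers; their median, 6.8 kcal/mol, is what the card estimates for this reaction. With each member left out in turn, the median of the others misses its barrier by 3.2 kcal/mol on the mean and comes within two kcal/mol for 37% of them. For this reaction the calculation gives a barrier of 10.3 kcal/mol. Against the card's middle eight tenths this barrier lies inside the span. The estimate is 3.5 kcal/mol too low; this miss is about as large as the card's mean error, 3.2 kcal/mol. At the saddle point, C3-C5 measures 2.31 Å to 2.45 Å in eight of ten of the card's reactions; the estimate, their median, is 2.40 Å, the calculated length 2.39 Å, 0.01 Å apart; S4-C6 measures 2.55 Å to 2.75 Å in eight of ten of the card's reactions; the estimate, their median, is 2.65 Å, the calculated length 2.51 Å, 0.14 Å apart. Of the two forming bonds, estimate and calculation have the same one as the longer: S4-C6. As judged by how far its bonds have changed, the saddle point is early.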